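`c1coc([CH2:7][OH:6])n1.C[N:1]=[CH2:4]>>c1coc([CH:7]=[O:6])n1.C[NH:1][CH3:4]`

`Fc1cc(F)cc([CH2:7][OH:6])c1.C[N:1]=[CH2:4]>>Fc1cc(F)cc([CH:7]=[O:6])c1.C[NH:1][CH3:4]`

Each of the two reactions drawn here, read from left to right, is an uncatalysed transfer of two hydrogens from an alcohol to an imine.

What stays the same in both reactions: the imine, with a methyl group on N1 and the methylene end C4 double-bonded to N1, and the reacting part of the alcohol, where C7 carries O6, H6 sits on O6 and H7 sits on C7. Two bonds form, H7-C4 and H6-N1. Two bonds break, H7-C7 and O6-H6. C7-O6 rises to a double bond, and C4-N1 drops to a single bond.

The one change is the group on C7. In the oxazol-2-yl member it is a five-membered ring holding one oxygen and one nitrogen, attached through the ring carbon that lies between those two atoms. In the 3,5-difluorophenyl member it is a six-membered carbon ring with two fluorines, each meta to the ring carbon attached to C7. Either way, the ring is bonded directly to C7, an atom that loses a bond to H7.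

Products: each member gives an aldehyde that keeps its ring on C7, and both give dimethylamine, with the former H6 on N1.

The energies at both levels rest on the geometries optimised at B3LYP-D3(BJ)/def2-SVP; which barrier is the lower is said only for gaps over 1.0 kcal/mol; all barriers here are electronic energies in the gas phase; a barrier means, for both members, the height above the separated molecules. The oxazol-2-yl member comes to a barrier of 18.3 kcal/mol at B3LYP-D3(BJ)/def2-SVP, the 3,5-difluorophenyl member to one of 15.4 kcal/mol; the gap is 2.9 kcal/mol, and the lower barrier is the 3,5-difluorophenyl member's. The barriers at ωB97M-V/def2-TZVP are 29.4 kcal/mol for the oxazol-2-yl member and 26.2 kcal/mol for the 3,5-difluorophenyl member: the 3,5-difluorophenyl member has the lower barrier, by 3.2 kcal/mol. From B3LYP-D3(BJ)/def2-SVP to ωB97M-V/def2-TZVP the oxazol-2-yl member's barrier moves by +11.1 kcal/mol and the 3,5-difluorophenyl member's by +10.8 kcal/mol; the gap between the two, counted as the 3,5-difluorophenyl member's barrier less the oxazol-2-yl member's, changes from -2.9 kcal/mol to -3.2 kcal/mol, by 0.3 kcal/mol. Across 192 counted pairs of 189 reactions in this class, the sizes of the moves have these medians: 11.0 kcal/mol for a barrier, 0.3 kcal/mol for a gap; for eight of ten gaps the move is 0.7 kcal/mol or less; the order that is called at B3LYP-D3(BJ)/def2-SVP, in 103 pairs, stands at ωB97M-V/def2-TZVP in 89, is turned round in none and is too close to call in 14; the class's count takes in this pair too. With a further pair of the class in view, the gap at B3LYP-D3(BJ)/def2-SVP carries over to ωB97M-V/def2-TZVP as it is, within 0.7 kcal/mol in eight cases of ten; the barriers themselves move at least twice as far: 11.0 kcal/mol in the median against 0.3 kcal/mol; what is counted is what the change of level does to a pair's gap, not the error of either level. This pair's gap moves by 0.3 kcal/mol, within the allowance of 0.7 kcal/mol; and the order stands: the lower barrier is the 3,5-difluorophenyl member's at B3LYP-D3(BJ)/def2-SVP and at ωB97M-V/def2-TZVP.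

How often such an estimate holds was counted on some computed cases of the class; for further cases it may hold less often.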